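I look at the drawings before anything else. `CC(C)/[CH:6]=[S+:7]/[O-:1]` has an isopropyl group on C6, and C6 is double-bonded to S7, which carries O1. In `C[C:8](C)=[CH:3]C=O` two methyl groups sit on C8 and a formyl group sits on C3. In `C[C:8](C)=[CH:3]CC#N` the same two methyl groups sit on C8, and C3 carries a cyanomethyl group. That is the one change. It sits on C3, an atom that receives a new bond. C6-C3 forms. O1-C8 forms. C3-C8 drops to a single bond, and so does C6-S7. I count the product ring: C6, S7, O1, C8, C3. Five atoms. In the formyl member the carbonyl carbon is bonded straight to C3. In the cyanomethyl member a methylene stands between C3 and the cyano group.

What would the structures lead one to expect? The forecaster reasoned that the methylene would confine the cyano group to an inductive effect. It thought the alkene of that member would stay ordinary and electron-rich. The forecaster argued that conjugation would give the formyl alkene a much lower empty orbital, but mistakenly put the large coefficient at C3, when in this enal it lies at the β carbon, C8. It reasoned that the other partner would donate into that orbital. The forecaster expected a stronger match with the formyl alkene. It expected the lost conjugation at C3 to cost less than that match would gain. The forecaster expected the formyl member to have the lower barrier and guessed a size for the gap.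

Unless something else is named, an energy here is an electronic energy at ωB97M-V/def2-TZVP on geometries from B3LYP-D3(BJ)/def2-SVP in the gas phase, and a barrier is counted from the separated molecules. The blind forecast that the formyl member would have the lower barrier holds: the barrier in electronic energy above the separated molecules at ωB97M-V/def2-TZVP//B3LYP-D3(BJ)/def2-SVP in the gas phase for the cyanomethyl member, 16.9 kcal/mol, is higher than that for the formyl member, 13.3 kcal/mol. On the size of the gap, the blind forecast of 3.0 kcal/mol for the gap by which the formyl member would lie below the other, both barriers taken in electronic energy above the separated molecules at ωB97M-V/def2-TZVP//B3LYP-D3(BJ)/def2-SVP in the gas phase, came out 0.6 kcal/mol too small, which counts as a hit. In the calculation, the barrier in electronic energy above the separated molecules at ωB97M-V/def2-TZVP//B3LYP-D3(BJ)/def2-SVP in the gas phase of the cyanomethyl member lies 3.6 kcal/mol above that of the formyl member.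

Now I open the two transition states. The charges are IAO charges and the bond orders are of Wiberg's kind, in the IAO basis, at B3LYP-D3(BJ)/def2-SVP. How far along is each? The transition state is early in both members. The two members are about the same in the mean share of their change in bond order that the two forming bonds have made and the synchronicity, all at the transition state.

I take C6-C3 now, the bond at the changed atom. At its changed end, the charge on C3 at the transition state of the cyanomethyl member, -0.17 e, is more positive than that at the transition state of the formyl member, -0.24 e. At its other end, the charge on C6 at the transition state of the cyanomethyl member, -0.27 e, is more negative than that at the transition state of the formyl member, -0.23 e. Then O1-C8, the other forming bond. At its carbon end, the charge on C8 at the transition state of the formyl member, 0.16 e, is more positive than that at the transition state of the cyanomethyl member, 0.13 e. At its oxygen end, the charge on O1 at the transition state of the cyanomethyl member, -0.75 e, is more negative than that at the transition state of the formyl member, -0.70 e.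

Where does each step end? The reaction energy in electronic energy between the separate, relaxed molecules of the two sides at ωB97M-V/def2-TZVP//B3LYP-D3(BJ)/def2-SVP in the gas phase for the formyl member, -34.8 kcal/mol, and that for the cyanomethyl member, -35.3 kcal/mol, are about the same.

Does the charge on O1 at the transition state go along with the barrier?

In this pair the lower barrier in electronic energy above the separated molecules at ωB97M-V/def2-TZVP//B3LYP-D3(BJ)/def2-SVP in the gas phase goes with the less negative charge on O1 at the transition state.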